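`[cH:8]1[cH:1][cH:5][n:6][n:9][cH:7]1.CC(C)/[CH:2]=[CH:11]/[N+](=O)[O-]>>CC(C)[C@H:2]1[C@@H:5]2[CH:1]=[CH:8][C@@H:7]([N:9]=[N:6]2)[C@@H:11]1[N+](=O)[O-]`

`[cH:8]1[cH:1][cH:5][n:6][n:9][cH:7]1.CC/[CH:2]=[CH:11]/[N+](=O)[O-]>>CC[C@@H:2]1[C@H:5]2[CH:1]=[CH:8][C@H:7]([N:9]=[N:6]2)[C@H:11]1[N+](=O)[O-]`

One class holds both reactions shown: taken from left to right as drawn, either one is a Diels-Alder reaction of an azine with an alkene or allene.

Same in the isopropyl member and the ethyl member: the left-hand side is two molecules, a six-membered ring with neighbouring nitrogens N6 and N9, and an alkene with carbons C2 and C11, a nitro group on C11. The right-hand side is one molecule, a bicyclic ring system with C5 and C7 as bridgeheads, joined by three two-atom bridges: C1 and C8, N6 and N9, C2 and C11. Two bonds form, C5-C2 and C7-C11, and no bond breaks as drawn. In the starting ring, C5-N6, N9-C7, C1-C5 and C8-C7 each drop to a single bond. N6-N9 rises to a double bond. C8-C1 rises to a double bond. C2-C11 drops to a single bond. The one group that changes is the one on C2: isopropyl in the isopropyl member, ethyl in the ethyl member. On the left-hand side it sits directly on C2, an alkene carbon and an atom whose bonds change. On the right-hand side it sits on the same C2, now a ring carbon bonded to C5 and C11.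

For both members the reaction energy is taken between the separate, relaxed molecules of the two sides, right-hand side less left-hand side; the same structures, those optimised at B3LYP-D3(BJ)/def2-SVP, are used at both levels; the four reaction energies are electronic energies, computed for the gas phase; lower means more negative or less positive, and a lower member is named only where the two differ by more than 1.0 kcal/mol. The reaction energies at B3LYP/def2-SVP are 3.9 kcal/mol (the isopropyl member) and 2.6 kcal/mol (the ethyl member); the difference comes to 1.3 kcal/mol, and the lower value belongs to the ethyl member. For the reaction energy at B3LYP-D3(BJ)/def2-SVP the calculation returns -7.7 kcal/mol for the isopropyl member and -7.7 kcal/mol for the ethyl member; the two are the same to the tenth: too close to call. Subtracting the isopropyl member's reaction energy from the ethyl member's gives the energy of a formal exchange: the ethyl member's reaction forwards, the isopropyl member's backwards. The shifts from B3LYP/def2-SVP to B3LYP-D3(BJ)/def2-SVP are -11.6 kcal/mol (the isopropyl member) and -10.3 kcal/mol (the ethyl member); the difference reads -1.3 kcal/mol at B3LYP/def2-SVP and 0.0 kcal/mol at B3LYP-D3(BJ)/def2-SVP and so changes by 1.3 kcal/mol. For this class the count runs over 319 pairs, which draw on 277 reactions: signs aside, the median is 10.3 kcal/mol for a reaction energy's shift and 1.0 kcal/mol for a difference's change, and 2.0 kcal/mol bounds the change in eight pairs out of ten; ranking is possible at B3LYP/def2-SVP for 261 pairs: at B3LYP-D3(BJ)/def2-SVP the ranking comes out the same in 209, opposite in 1, too close to call in 51; this pair was itself counted for the class. If a pair is a new one of this class, estimate the difference at B3LYP-D3(BJ)/def2-SVP by the one at B3LYP/def2-SVP; eight times out of ten the two lie within 2.0 kcal/mol; in 209 of the 261 ranked pairs the lower member stays the same; single reaction energies are shifted at least twice as much, 10.3 kcal/mol against 1.0 kcal/mol in the median; what is measured is the change of level, not the error of either level. This pair: a change of 1.3 kcal/mol in the difference, within the 2.0 kcal/mol that covers eight pairs in ten; the ranking that can be given at B3LYP/def2-SVP, with the ethyl member lower, is too close to call at B3LYP-D3(BJ)/def2-SVP.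

How often such an estimate holds was counted on some computed cases of the class; for further cases it may hold less often.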